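Which bonds have to be made and broken in `C[N+:3](=[CH2:8])[N-:9]C(=O)C(F)(F)F.CS(=O)(=O)[C:1](C)=[CH2:2]>>CS(=O)(=O)[C@:1]1(C)[N:9](C(=O)C(F)(F)F)[N:3](C)[CH2:8][CH2:2]1`, and what sits at C8, C2, N9 and C1?

As drawn, from left to right, this step is a 1,3-dipolar cycloaddition of an azomethine imine to an alkene.

Two bonds form: C8-C2 joins the methylene carbon of one molecule to the methylene carbon of the other, and N9-C1 joins the negatively charged nitrogen to the substituted alkene carbon. C8-N3 drops to a single bond, and C2-C1 drops to a single bond.

Now look at what sits at these atoms, one molecule at a time. In the azomethine imine, N3 carries a methyl group and the formal positive charge, and it is double-bonded to C8, a methylene carbon with two hydrogens. N3 is singly bonded to N9, which carries the formal negative charge and a trifluoroacetyl group, attached through its carbonyl carbon. In the alkene, C2 is a terminal methylene carbon with two hydrogens. C1, at the other end of the double bond, carries a methyl group and a methylsulfonyl group, attached through sulfur.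

The product has a new five-membered ring, made up of C1, C2, C8, N3 and N9, and both nitrogens in it are neutral. C8 and C2 are now linked ring methylene groups, and C1 is a stereocentre bonded to N9 and C2 beside its methyl and methylsulfonyl groups.

In this class two molecules meet at the saddle point; its barriers here are measured from the separated molecules, at B3LYP-D3(BJ)/def2-SVP, gas phase, on that level's own geometries and harmonic frequencies. This step's numbers are for its exo transition state, which lies above the endo one. To the electronic barrier is added the change in zero-point energy, the energy that a molecule's vibrations keep even at absolute zero. A correction of +1.2 kcal/mol leads from this step's barrier of 4.4 kcal/mol in electronic energy to 5.6 kcal/mol with zero-point energy. 101 steps of the class are counted: their median correction is +1.5 kcal/mol, and four of five run from +1.2 kcal/mol to +1.7 kcal/mol; this step's correction lies at the lower end of that range. With 1.5 kcal/mol added, the electronic barrier met the barrier with zero-point energy within 0.3 kcal/mol in at least four of five counted steps; the same serves for a further step of the class. Here: 5.9 kcal/mol by the sum, 5.6 kcal/mol by the calculation: 0.3 kcal/mol apart, inside the margin.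

How often such an estimate holds was counted on some computed cases of the class; for further cases it may hold less often.

This step's electronic barrier is better taken from ωB97M-V/def2-TZVP, which on the same geometries gives 13.3 kcal/mol.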